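The step as drawn is `O=C1CC[N+:3](=[CH2:2])[N-:4]1.COC[N:8]=[CH2:1]>>COC[N:8]1[N:4]2C(=O)CC[N:3]2[CH2:2][CH2:1]1`. On the left, N4 carries the carbonyl group of a five-membered ring, and its ring neighbour N3 carries the methylene end C2. In the second reactant, N8 carries the methoxymethyl group and is double-bonded to the methylene end C1. Two bonds form, C2-C1 and N4-N8. C2-N3 drops to a single bond, and C1-N8 drops to a single bond. At the transition state the reacting atoms form a ring of five atoms, and its shape is exo.

The step drawn here, read from left to right, is a 1,3-dipolar cycloaddition of an azomethine imine to an imine. This way round is computed here as a rival to the other one; whether partners of these two kinds take it in an experiment is not said here.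

How high is the barrier of this step? Before that can be answered, a sceptic has to ask two things of any quoted number: which kind of energy is it, and where does the count begin? A convention comes first: unless something else is named, an energy here is an electronic energy at ωB97M-V/def2-TZVP on geometries from B3LYP-D3(BJ)/def2-SVP in the gas phase, and a barrier is counted from the separated molecules. On that convention the calculation arrives at a barrier in electronic energy above the separated molecules at ωB97M-V/def2-TZVP//B3LYP-D3(BJ)/def2-SVP in the gas phase that comes to 13.6 kcal/mol.

Is bare electronic energy the whole account? With zero-point energy in the count, the step has a barrier in electronic energy with zero-point energy above the separated molecules at ωB97M-V/def2-TZVP//B3LYP-D3(BJ)/def2-SVP in the gas phase that comes to 15.4 kcal/mol. Enthalpy is the next kind, and it appears as a barrier in enthalpy above the separated molecules at ωB97M-V/def2-TZVP//B3LYP-D3(BJ)/def2-SVP in the gas phase that comes to 14.7 kcal/mol. What of free energy? The harmonic treatment gives a barrier in free energy (harmonic, 1 atm) above the separated molecules at ωB97M-V/def2-TZVP//B3LYP-D3(BJ)/def2-SVP in the gas phase that comes to 28.5 kcal/mol. Does the handling of the low modes matter? Treating them after Grimme yields a barrier in free energy (low modes after Grimme, 1 atm) above the separated molecules at ωB97M-V/def2-TZVP//B3LYP-D3(BJ)/def2-SVP in the gas phase that comes to 28.9 kcal/mol.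

One choice remains open. The standard state is the reference concentration of the dissolved species to which a free energy refers. On the molar standard state the harmonic treatment has a barrier in free energy (harmonic, 1 M) above the separated molecules at ωB97M-V/def2-TZVP//B3LYP-D3(BJ)/def2-SVP in the gas phase that comes to 26.6 kcal/mol. The low-mode treatment on that state has a barrier in free energy (low modes after Grimme, 1 M) above the separated molecules at ωB97M-V/def2-TZVP//B3LYP-D3(BJ)/def2-SVP in the gas phase that comes to 27.0 kcal/mol.

Now the other question: from where is the count taken? Every barrier up to this point starts at the separated molecules. The two partners also form a complex, and that minimum at the reactant end of the path is a starting point of its own. From that complex, the step shows a barrier in electronic energy above the complex of the two partners at ωB97M-V/def2-TZVP//B3LYP-D3(BJ)/def2-SVP in the gas phase that comes to 23.3 kcal/mol. The same zero in free energy carries a barrier in free energy (harmonic, 1 M) above the complex of the two partners at ωB97M-V/def2-TZVP//B3LYP-D3(BJ)/def2-SVP in the gas phase that comes to 25.6 kcal/mol.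

How far apart do the two zeros lie? Counted from the complex of the two partners the barrier in electronic energy at B3LYP-D3(BJ)/def2-SVP in the gas phase is 12.3 kcal/mol higher than counted from the separated molecules. Keep basis-set superposition in mind: with a double-zeta basis, partners that sit close use each other's basis functions, so the complex and the saddle point both come out a few kcal/mol too low relative to the separated molecules.

Where does the step lead? The path shows a reaction energy of -9.1 kcal/mol in electronic energy between the minima at the two ends of the path at B3LYP-D3(BJ)/def2-SVP in the gas phase. The step ends with a reaction energy of -12.6 kcal/mol in electronic energy between the minima at the two ends of the path at ωB97M-V/def2-TZVP//B3LYP-D3(BJ)/def2-SVP in the gas phase.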